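`CO[C:1](=[CH2:8])/[CH:4]=[CH:5]/COC/[CH:9]=[CH:3]/C(F)(F)F`

A methoxy group sits on C1 and a trifluoromethyl group on C3 in the open-chain reactant of `CO[C:1](=[CH2:8])/[CH:4]=[CH:5]/COC/[CH:9]=[CH:3]/C(F)(F)F>>CO[C:1]1=[CH:4][C@H:5]2COC[C@@H:9]2[C@@H:3](C(F)(F)F)[CH2:8]1`. As drawn, from left to right, this step is an intramolecular Diels-Alder reaction. The reactant is a single chain with three carbon-carbon double bonds. Two of them are conjugated: C8-C1, where C8 is a methylene end, and C4-C5, with the single bond C1-C4 between them. The third, C3-C9, stands toward the other end of the chain, with the trifluoromethyl group on its outer carbon. C5 and C9 are linked through two methylene groups with an ether oxygen between them, and this link keeps all the reacting carbons in one molecule.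

The product is also a single molecule, now with two rings that share an edge: a six-membered ring made only of carbon atoms and a five-membered ring that holds the ether oxygen. Two new bonds appear on the product side. C8-C3 forms, joining the methylene end to the carbon that bears the trifluoromethyl group. C5-C9 forms, and this is the edge the two rings share. C8-C1 drops to a single bond, as do C4-C5 and C3-C9. C1-C4 rises to a double bond, the one double bond of the product, and the methoxy group stands on it at C1. C3, C5 and C9 are drawn as stereocentres in the product.

The class is one in which one molecule becomes another; a reaction energy here is the product side's energy less the reactant side's, taken between the reactant and the product, each at its lowest located minimum; everything here is at B3LYP-D3(BJ)/def2-SVP in the gas phase, the geometries and harmonic frequencies too. In electronic energy the reaction energy is -35.4 kcal/mol, with zero-point energy -31.4 kcal/mol: this step's correction comes to +4.0 kcal/mol. Every vibration keeps some energy even at absolute zero, its zero-point energy; the number of molecules stays the same, so no free motion is traded for vibration: the correction comes from vibrations that have grown stiffer or softer. Whatever the class, over 14,077 computed steps in which one molecule becomes another, the largest with 26 non-hydrogen atoms, the correction has a median of 0.0 kcal/mol, and four in five lie between -0.9 kcal/mol and +1.8 kcal/mol; where no class is known, nothing is added to the electronic reaction energy; keep a margin of 1.8 kcal/mol. Among 360 counted steps of this class the median correction is +4.1 kcal/mol; +3.6 kcal/mol to +4.6 kcal/mol holds four in five; the step told here stands inside that range. On a further step of the class the estimate of the reaction energy with zero-point energy is its electronic reaction energy plus 4.1 kcal/mol, give or take 0.5 kcal/mol, that range's farthest reach from its median; what the margin covers is the correction's spread, not the error of a reaction energy. On this step the coarser rule adds nothing: -35.4 kcal/mol against -31.4 kcal/mol computed, 4.0 kcal/mol apart, outside the coarser rule's margin of 1.8 kcal/mol. Worked with the class's median, -35.4 kcal/mol plus 4.1 kcal/mol comes to -31.3 kcal/mol, 0.1 kcal/mol from the computed -31.4 kcal/mol, inside the class's margin of 0.5 kcal/mol; of the two the class's rule lands nearer.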